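The ring in which the bonds change stands on the left of this reaction: `O=[S@@:4]1[CH2:1][C:3](c2ccccc2Cl)=[CH:5][CH2:8][O:2]1>>O=[S:4]=[O:2].Clc1ccccc1[C:3](=[CH2:1])[CH:5]=[CH2:8]`. The step drawn here, read from left to right, is a retro-hetero-Diels-Alder loss of sulfur dioxide from a sultine to a diene. The sultine ring has six atoms as drawn. S4 is bonded to C1, a methylene carbon, and C1 to C3. C3 carries a double bond to C5, and C5 is bonded to C8, another methylene carbon. C8 is bonded to O2, and O2 closes the ring on S4. Outside the ring, S4 bears a double-bonded oxygen atom and is a stereocentre as drawn. C3 bears a benzene ring with a chlorine atom at the ortho position, and C5 bears one hydrogen. Two bonds break, C1-S4 and C8-O2, and the ring opens into two molecules. C3-C5 drops to a single bond. C1-C3 and C5-C8 each rise to a double bond, and O2-S4 rises to a double bond. One product is sulfur dioxide, in which S4 bears two double-bonded oxygen atoms. The other is the diene, with C1 and C8 as methylene ends and the chlorophenyl group on C3. In this class one molecule passes through the saddle point; its barriers here are measured from the reactant at its lowest located minimum, at B3LYP-D3(BJ)/def2-SVP, gas phase, on that level's own geometries and harmonic frequencies. A barrier with zero-point energy is the electronic barrier plus the change in the energy that vibrations retain at absolute zero. This step's barrier is 19.6 kcal/mol in electronic energy and 17.9 kcal/mol with zero-point energy: a correction of -1.7 kcal/mol. Counted over 324 of the class's steps, the correction has a median of -1.7 kcal/mol; the middle four fifths reach from -1.9 kcal/mol to -1.5 kcal/mol; the step told here lies inside that range. With only the electronic barrier of a further step in hand: take off 1.7 kcal/mol, keep 0.2 kcal/mol as margin; at least four of five counted steps lay inside. Applied here the rule yields 17.9 kcal/mol, the calculation 17.9 kcal/mol; that leaves 0.0 kcal/mol, which is inside the margin.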